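The structures as drawn put a carbonyl oxygen on one end of a carbon-carbon double bond and two hydrogens on the other, and, in the second molecule, a cyano group directly on a carboxylic acid group: `O=[C:7]=[CH2:8].N#[C:2][C:9](=O)O>>N#[C:2][C:7](=O)[CH2:8][C:9](=O)O`. The bonds that change in this step: two carbon-carbon bonds form, a carbon-carbon bond breaks and a carbon-carbon double bond becomes a single bond; the members of its class, steps that start from two molecules, drawn from a public data set and recomputed here, share this pattern. Membership goes by the changing bonds and by which of them share an atom, not by what else the molecules bear; the largest member has 10 non-hydrogen atoms. One molecule, `[CH2:8]=[C:7]=O`, is ketene, with the oxygen on C7 and the hydrogens on C8. The other, `N#[C:2][C:9](=O)O`, is cyanoformic acid: C9 is the carboxyl carbon, bearing the carbonyl oxygen and the hydroxyl group, and C2 is the carbon of the cyano group. C9-C2 is the bond that joins the two groups, and it breaks. C8-C9 forms, linking the carboxyl carbon to the methylene carbon of ketene. C7-C2 forms, linking the cyano carbon to the carbon that bears the ketene oxygen. C8-C7 drops to a single bond. At the saddle point the reacting atoms C2, C7, C8 and C9 form a ring of four atoms. In the product, `N#[C:2][C:7](=O)[CH2:8][C:9](=O)O`, C7 is a ketone carbon bearing the cyano group, and C8 is a methylene carbon bearing the carboxylic acid group. One level throughout, B3LYP-D3(BJ)/def2-SVP, gas phase, geometries and harmonic frequencies included; in this class two molecules meet at the saddle point; each barrier is taken from the separated molecules. Vibrations keep half a quantum each even at absolute zero: the zero-point energy; its change on the way to the saddle point goes into the barrier. This step's barrier is 45.8 kcal/mol in electronic energy and 46.6 kcal/mol with zero-point energy: a correction of +0.8 kcal/mol. 186 steps counted for the class: a median correction of +0.9 kcal/mol, four in five between +0.1 kcal/mol and +1.5 kcal/mol; this step's correction lies inside that range. For a further step of the class: its electronic barrier plus 0.9 kcal/mol, margin 0.8 kcal/mol: enough in at least four of five counted steps. Here: 45.8 kcal/mol plus 0.9 kcal/mol makes 46.7 kcal/mol, against 46.6 kcal/mol computed: 0.1 kcal/mol apart, inside the margin.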